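`C1[C@H](C[C@H]2C[C@]2(C1)c1cc(ccc1)C#N)N([CH2:8][N:2]1[CH2:1][CH2:5][N:6]([CH2:7][CH2:3]1)[S:4](=O)(=O)C)c1nc2cc(c(F)cc2[nH]1)F`

The moving part is the ring C5-C1-N2-C3-C7-N6. Here is the whole molecule: `C1[C@H](C[C@H]2C[C@]2(C1)c1cc(ccc1)C#N)N([CH2:8][N:2]1[CH2:1][CH2:5][N:6]([CH2:7][CH2:3]1)[S:4](=O)(=O)C)c1nc2cc(c(F)cc2[nH]1)F`. C1, C3, C5 and C7 are methylene carbons, and the nitrogens N2 and N6 face each other across the ring. N6 carries S4, the sulfur of a methanesulfonyl group. N2 carries C8, a methylene that leads to an amine nitrogen outside the ring. That nitrogen holds a fluorinated benzimidazole and a cyclohexane fused to a cyclopropane. The cyclopropane bears a cyanophenyl group. The step is a piperazine ring passing out of its chair. All bonds stay in place, and only the ring folds. The drawing leaves me questions. Which chair do I start from, and what shape does the path reach? Does N6 stay bent under its sulfonyl group, or does it open out? Does N2 change under its methylene? How deep is the pucker at each point? What is the barrier, and does one end lie lower? The structures and energies stem from OrbMol v2 (a neural network potential). I take the shapes now. The chair is the one in which C8 on N2 is axial and S4 on N6 is equatorial. A chair lies at the start and a twist-boat at the end. In the chair the sum of the three bond angles at N6 is about 345°, at the transition state 355°, in the twist-boat about 360°. At the saddle point the total of the bond angles around N2 comes to 335°; it is about 335° in the chair and about 335° in the twist-boat. The potential imitates ωB97M-V with def2-TZVPD. The total pucker of the ring reads 0.53 Å at the saddle point, against 0.56 Å in the chair and 0.73 Å in the twist-boat. I turn to the energies. The scale is gas-phase electronic energy, from the starting minimum. The path out of the chair crosses a 4.8 kcal/mol barrier. The path began from one starting conformer. The end minus the start is 0.4 kcal/mol, too little to call one the lower. Other ways out of this chair, and the other chair, were not computed. I keep one last point in mind: a chair with an axial group need not be the lower of the ring's two chairs.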